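Study note, one step to redo from memory: `c1[n:1]c2c(cc1Br)c(O)c(CCCC)c(=O)n2-c1ccccc1.C[CH2:6][Br:5]>>c12c([n+:1]([CH2:6]C)cc(Br)c2)n(c(c(CCCC)c1O)=O)-c1ccccc1.[Br-:5]`.

Seeing only the structures, the forecaster pictured N1 attacking C6 from the back with its lone pair and bromide leaving in one concerted substitution. In kind, the step is an SN2 attack on an alkyl halide by the ring nitrogen of a pyridine-type ring.

Drawn out, the substrate is two fused six-membered rings carrying a butyl group, a hydroxyl group, a ring bromine, a carbonyl and a phenyl group on the second ring nitrogen. Bromoethane has Br5 on its methylene carbon C6. On the left both molecules are neutral. On the right N1 bears the ethyl group and a positive charge, and Br5 stands alone as bromide. N1-C6 forms and C6-Br5 breaks.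

The forecaster reasoned that two neutral molecules becoming an ion pair would have to pay for separating charge. It argued that only the attraction between the developing cation and the leaving bromide would offset that cost. The forecaster thought N1 would be reasonably nucleophilic because the neighbouring ring nitrogen would push density into it. The forecaster judged that the ring bromine and the carbonyl would pull density away. The forecaster expected the phenyl group and the methyl group on C6 to hinder the approach and cost some energy. It assumed an entropic penalty for bringing two molecules together at standard pressure. That penalty would come on top of the electronic barrier. The forecaster expected a late transition state. It reasoned that such a transition state would have C6-Br5 strongly stretched. It expected N1-C6 to be fairly short but kept a little long by the phenyl group.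

Now the height of the climb. OrbMol v2 (a neural network potential) produced both geometries and energies. Counting starts at the separate molecules, with gas-phase free energy (298 K and 1 atm, Grimme's treatment of low modes), where nothing else is named. The computation shows a 49.7 kcal/mol barrier. The blind guess of 40.0 kcal/mol for the barrier turned out 9.7 kcal/mol too low. The path started from a single starting conformer.

Next, the saddle point itself. For how far each bond has changed, GFN2-xTB gave charges and Wiberg bond orders. The saddle point shows N1-C6 with a bond order of 0.45 at the transition state and C6-Br5 with a bond order of 0.40. The three reacting atoms span an angle N1-C6-Br5 of 162° at the saddle.

Now the lengths. For the breaking bond, take C6-Br5 measuring 1.96 Å at the reactant end. Beside that comes C6-Br5 measuring 2.62 Å in the transition structure. The guess of 2.58 Å for C6-Br5 turned out 0.04 Å too short. The forming bond gets the same treatment, with an N1-C6 distance of 1.50 Å in the path's last minimum. Beside that comes N1-C6 measuring 1.89 Å in the transition structure. The forecast of 2.00 Å for N1-C6 proved 0.11 Å too long. The potential was fitted to ωB97M-V with def2-TZVPD.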